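The forecaster could see the two drawn structures, `O=[N+]([O-])/[CH:9]=[CH:6]\[CH2:5][O:3][CH:8]=[CH2:4]` and `O=[N+]([O-])[C@H:9]([CH2:4][CH:8]=[O:3])[CH:6]=[CH2:5]`, the list of bonds that change, and the chair arrangement of the six reacting atoms O3, C5, C6, C9, C4 and C8. It could see no energy, no distance and no bond order.

What do the drawings themselves say? C4 is the methylene end of the vinyl group on O3, and C9 is the alkene carbon that carries the nitro group. C4-C9 forms and O3-C5 breaks. C8-O3 rises to a double bond, so the vinyl ether becomes an aldehyde. C5-C6 rises to a double bond as well. C4-C8 drops to a single bond, and C6-C9 drops to a single bond. In the product the nitro group stands on a saturated carbon.

How did the forecast go from there? The forecaster mistakenly reasoned that the nitro group would make C9 electrophilic (in a nitroalkene the electrophilic carbon is the far one, here C6), while C4 was thought to be nucleophilic. From that mistaken premise it reasoned that the making of the new carbon-carbon bond should look like a conjugate addition, though such an addition would in fact take place at C6. This supposed polar pairing was expected to put the barrier below that of a plain allyl vinyl ether. The forecaster argued that the nitro group would oppose positive charge on the allyl part, so that the geometry should be tight. The forming bond was therefore expected to be fairly short, and the breaking bond was expected to be only moderately stretched. The forecaster thought that the product would lose the conjugation between nitro group and alkene, and it reasoned that this should weaken the pull toward the product. With both bonds pictured about midway, the transition state was expected to be central.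

Where does the saddle point put the two carbons? The optimised structure has C4-C9 measuring 2.29 Å at the transition state, on the way to C4-C9 measuring 1.53 Å at the product end of the path. The blind forecast of 2.05 Å for C4-C9 at the transition state is 0.24 Å shorter than the calculated value.

And the carbon-oxygen bond? It starts with O3-C5 measuring 1.42 Å at the reactant end of the path, and the saddle point shows O3-C5 measuring 1.89 Å at the transition state. On this distance, the forecast of 1.98 Å for O3-C5 is 0.09 Å longer than the calculated value and counts as a hit.

What kind of motion carries the molecule over the top? The saddle point has a single imaginary frequency of 473i cm-1. Within that mode, of the stretching of the two forming and breaking bonds in the imaginary mode, C4-C9 makes up 46%, and of the stretching of the two forming and breaking bonds in the imaginary mode, O3-C5 makes up 54%.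

How far have the bonds come? A word on definitions comes here: charges are IAO charges and bond orders are Wiberg bond orders in the IAO basis, at B3LYP-D3(BJ)/def2-SVP. By that count, C4-C9 has made 32% of its change in bond order at the transition state, and O3-C5 has made 52% of its change in bond order. On average the two forming and breaking bonds stand at 42% of their change in bond order. As to the place of the saddle point between the two sides, the blind forecast that the transition state would be central holds: the transition state is central.

What of the four bonds that only change their order? The calculation finds a C8-O3 bond order of 1.40 at the transition state and a C5-C6 bond order of 1.36. The other two show a C4-C8 bond order of 1.48 and a C6-C9 bond order of 1.49.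

What does the rearrangement yield in energy? For all that comes now, energies are given in free energy (harmonic, 1 M) at ωB97M-V/def2-TZVP//B3LYP-D3(BJ)/def2-SVP in the gas phase, unless something else is named, and a barrier is counted from the reactant at its lowest located minimum. Between the two drawn molecules there is a reaction energy in free energy (harmonic, 1 M) between the separate, relaxed molecules of the two sides at ωB97M-V/def2-TZVP//B3LYP-D3(BJ)/def2-SVP in the gas phase that comes to -18.7 kcal/mol.

Does a surrounding medium touch the climb? In the computed comparison, going from the gas phase to the SMD (solvation model based on density) continuum model of toluene at B3LYP-D3(BJ)/def2-SVP, in electronic energy, moves the barrier, counted from the reactant at its lowest located minimum, by 0.2 kcal/mol, which counts as about the same. Likewise, going from the gas phase to the SMD (solvation model based on density) continuum model of acetonitrile at B3LYP-D3(BJ)/def2-SVP, in electronic energy, moves the barrier, counted from the reactant at its lowest located minimum, by 0.3 kcal/mol, which counts as about the same.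

How high is the climb, then? The geometry method by itself yields a 29.6 kcal/mol barrier in free energy (harmonic, 1 M) above the reactant at its lowest located minimum at B3LYP-D3(BJ)/def2-SVP in the gas phase. With the reference functional the molecule faces a 35.4 kcal/mol barrier in free energy (harmonic, 1 M) above the reactant at its lowest located minimum at ωB97M-V/def2-TZVP//B3LYP-D3(BJ)/def2-SVP in the gas phase. Set against this height, the blind forecast of 26.0 kcal/mol for the barrier in free energy (harmonic, 1 M) above the reactant at its lowest located minimum at ωB97M-V/def2-TZVP//B3LYP-D3(BJ)/def2-SVP in the gas phase lies 9.4 kcal/mol under the calculated value.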